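When one carbon of a four-membered ring carries nine different groups in turn, how high does the barrier to opening that ring stand, and which other quantity changes with it from member to member?

All nine members undergo one change, drawn here for the 2-pyridyl member: `c1ccc([C:1]2=[CH:2][CH2:3][CH2:7]2)nc1>>c1ccc([C:1]([CH:2]=[CH2:3])=[CH2:7])nc1`. Each reactant is a cyclobutene, and each product is an open-chain diene with the group still on C1. C7-C3 breaks, and no new bond forms. C7-C1 rises to a double bond, C2-C3 rises to a double bond, and C1-C2 drops to a single bond. The group that varies sits on C1, a ring carbon bonded directly to C7 and C2. It therefore stands beside one end of the breaking bond and not on it.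

As drawn, the members fall into four groups. The 2-pyridyl, 3-pyridyl and 4-pyridyl members join C1 to a six-membered ring holding one nitrogen, and they differ in the place of that nitrogen relative to the carbon bonded to C1. The 2-furyl, 3-furyl and oxazol-2-yl members join C1 to a five-membered ring, and the oxazol-2-yl ring holds both oxygen and nitrogen, each next to the carbon bonded to C1. The cyclopropyl and cyclobutyl members join C1 to a saturated carbon ring. The phenoxy member, `[CH:2]1=[C:1](Oc2ccccc2)[CH2:7][CH2:3]1`, joins C1 through an oxygen atom.

Do these groups separate in the height of the climb? The level is ωB97M-V/def2-TZVP//B3LYP-D3(BJ)/def2-SVP in the gas phase and the energies are given in electronic energy, unless something else is named; a barrier is counted from the reactant at its lowest located minimum. In the two members with a nitrogen next to the carbon bonded to C1, the barrier in electronic energy above the reactant at its lowest located minimum at ωB97M-V/def2-TZVP//B3LYP-D3(BJ)/def2-SVP in the gas phase for the 2-pyridyl member, 37.0 kcal/mol, and that for the oxazol-2-yl member, 37.4 kcal/mol, are about the same. Setting a five-membered ring beside a saturated one, the barrier in electronic energy above the reactant at its lowest located minimum at ωB97M-V/def2-TZVP//B3LYP-D3(BJ)/def2-SVP in the gas phase for the 2-furyl member, 37.5 kcal/mol, and that for the cyclobutyl member, 38.3 kcal/mol, are about the same. Two rings with the heteroatom away from the carbon bonded to C1 come next: the barrier in electronic energy above the reactant at its lowest located minimum at ωB97M-V/def2-TZVP//B3LYP-D3(BJ)/def2-SVP in the gas phase for the 4-pyridyl member, 37.1 kcal/mol, and that for the 3-furyl member, 37.7 kcal/mol, are about the same. A saturated ring meets a pyridyl ring in the next pair, where the barrier in electronic energy above the reactant at its lowest located minimum at ωB97M-V/def2-TZVP//B3LYP-D3(BJ)/def2-SVP in the gas phase for the cyclopropyl member, 37.4 kcal/mol, and that for the 3-pyridyl member, 37.0 kcal/mol, are about the same. For the link through oxygen, the calculation gives a barrier of 38.2 kcal/mol in electronic energy above the reactant at its lowest located minimum at ωB97M-V/def2-TZVP//B3LYP-D3(BJ)/def2-SVP in the gas phase for the phenoxy member. All nine barriers lie within a range of 1.3 kcal/mol between the lowest and the highest value of the barrier in electronic energy above the reactant at its lowest located minimum at ωB97M-V/def2-TZVP//B3LYP-D3(BJ)/def2-SVP in the gas phase in the series.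

Does the reaction energy change from member to member along with the barrier? The three pyridyl members carry a reaction energy of -4.0 kcal/mol in electronic energy between the separate, relaxed molecules of the two sides at ωB97M-V/def2-TZVP//B3LYP-D3(BJ)/def2-SVP in the gas phase for the 2-pyridyl member, a reaction energy of -4.9 kcal/mol in electronic energy between the separate, relaxed molecules of the two sides at ωB97M-V/def2-TZVP//B3LYP-D3(BJ)/def2-SVP in the gas phase for the 3-pyridyl member and a reaction energy of -4.9 kcal/mol in electronic energy between the separate, relaxed molecules of the two sides at ωB97M-V/def2-TZVP//B3LYP-D3(BJ)/def2-SVP in the gas phase for the 4-pyridyl member. The five-membered rings carry a reaction energy of -5.5 kcal/mol in electronic energy between the separate, relaxed molecules of the two sides at ωB97M-V/def2-TZVP//B3LYP-D3(BJ)/def2-SVP in the gas phase for the oxazol-2-yl member, a reaction energy of -4.6 kcal/mol in electronic energy between the separate, relaxed molecules of the two sides at ωB97M-V/def2-TZVP//B3LYP-D3(BJ)/def2-SVP in the gas phase for the 2-furyl member and a reaction energy of -5.3 kcal/mol in electronic energy between the separate, relaxed molecules of the two sides at ωB97M-V/def2-TZVP//B3LYP-D3(BJ)/def2-SVP in the gas phase for the 3-furyl member. The remaining three members carry a reaction energy of -7.4 kcal/mol in electronic energy between the separate, relaxed molecules of the two sides at ωB97M-V/def2-TZVP//B3LYP-D3(BJ)/def2-SVP in the gas phase for the cyclopropyl member, a reaction energy of -7.4 kcal/mol in electronic energy between the separate, relaxed molecules of the two sides at ωB97M-V/def2-TZVP//B3LYP-D3(BJ)/def2-SVP in the gas phase for the cyclobutyl member and a reaction energy of -7.5 kcal/mol in electronic energy between the separate, relaxed molecules of the two sides at ωB97M-V/def2-TZVP//B3LYP-D3(BJ)/def2-SVP in the gas phase for the phenoxy member.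

How far has the ring opened at the saddle point? For what comes next, charges are IAO charges and bond orders are Wiberg bond orders in the IAO basis, at B3LYP-D3(BJ)/def2-SVP. In the computed paths, the transition state is central in all nine members. Three members with different links to the ring have C7-C3 at 2.14 Å at the transition state of the cyclopropyl member, C7-C3 at 2.15 Å at the transition state of the 2-pyridyl member and C7-C3 at 2.16 Å at the transition state of the phenoxy member.

What charge sits on the two ends of the breaking bond in those structures? The optimised structures have C7 with a charge of -0.23 e at the transition state of the 2-pyridyl member, C7 with a charge of -0.27 e at the transition state of the cyclobutyl member and C7 with a charge of -0.30 e at the transition state of the phenoxy member. At the other end of that bond, the same members have C3 with a charge of -0.25 e at the transition state of the 2-pyridyl member, C3 with a charge of -0.25 e at the transition state of the cyclobutyl member and C3 with a charge of -0.23 e at the transition state of the phenoxy member.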